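Start with what you can read off the drawing: `C[n:6]1[n:5][n:8][c:7](CC2OCCO2)[n:4]1>>C[N-:6][N+:4]#[C:7]CC1OCCO1.[N:5]#[N:8]`. The reactant is a five-membered ring of four nitrogens and one carbon, and you find two groups on it. A methyl group sits on N6. A methylene group sits on C7, and that methylene carries a second five-membered ring, a dioxolane with two oxygen atoms. Nothing in the dioxolane changes between the two sides of the arrow, so you can leave it aside and walk round the first ring. N6 is joined to N5, N5 to N8, N8 to C7, C7 to N4, and N4 back to N6. Do you see where the groups stand? The two substituted atoms, N6 and C7, are both neighbours of N4, and the two remaining atoms, N5 and N8, are neighbours of each other.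

What leaves? Look at the right-hand side: `[N:5]#[N:8]` holds N5 and N8, so that pair departs as a molecule of dinitrogen. Which bonds have to go for this? C7-N8 and N6-N5 break, one at each substituted atom. What remains is `C[N-:6][N+:4]#[C:7]CC1OCCO1`, an open chain with N6, N4 and C7 in a row. N6 carries the methyl group and a formal negative charge, and N4 carries a formal positive charge. No new bond joins atoms that were apart: C7-N4 and N5-N8 are ring bonds on the left and triple bonds on the right. Both breaks belong to the same step, so one saddle point stands between the ring and the two products. How high is it?

Energies are electronic, at B3LYP-D3(BJ)/def2-SVP; the barrier is counted from the minimum at the reactant end of the path; each number in a solvent rests on single points at the gas-phase geometries and is set against the gas phase; 0.5 kcal/mol or less counts as about the same. The calculation gives this step a barrier of 42.7 kcal/mol in the gas phase. Acetonitrile raises the barrier by 3.3 kcal/mol in the conductor-like model and raises it by 3.7 kcal/mol in SMD. Toluene raises the barrier by 1.9 kcal/mol in the conductor-like model and raises it by 2.0 kcal/mol in SMD. Of the two solvents in the conductor-like model, acetonitrile gives the higher barrier, by 1.4 kcal/mol. N6 keeps its methyl group and C7 its methylene group through this step. Charges are IAO charges. The labelled atoms are the ring nitrogens N4, N5, N6 and N8 and the ring carbon C7; at them C7-N8 and N6-N5 break, while C7-N4 and N5-N8 end as triple bonds in the drawn products. The labelled atoms bear 0.53 e less charge, whatever its sign, at the transition state than at the reactant end of the path. Of every 100 steps computed alike whose labelled atoms bear over 0.10 e less charge, signs aside, at the transition state, acetonitrile in the conductor-like model lowers the barrier in 31, leaves it about the same in 36 and raises it in 33: this step is one of the 33 with the higher barrier; in SMD acetonitrile raises this step's barrier.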